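`CC[CH:4]=[N+:2]=[N-:7].CN(C)C(=O)[C:8]#[CH:5]`

Five atoms, one ring: that is where I look. C4, N2, N7, C5 and C8 are the atoms that react, and the new ring runs through all of them. Here is the step as drawn: `CC[CH:4]=[N+:2]=[N-:7].CN(C)C(=O)[C:8]#[CH:5]>>CC[C@H:4]1[N:2]=[N:7][CH:5]=[C:8]1C(=O)N(C)C`.

As drawn, from left to right, this step is a 1,3-dipolar cycloaddition of a diazo compound to an alkyne.

I read the left side. C4 carries an ethyl group and one hydrogen. It is double-bonded to N2, and N2 is double-bonded to the terminal N7. N2 bears the formal plus charge, N7 the formal minus charge. That is the diazo unit, three atoms in a row. Now the partner. C8 and C5 are joined by a triple bond. C5 carries one hydrogen. C8 carries the dimethylamide group through its carbonyl carbon.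

I trace the right side. C4 is bonded to N2, N2 to N7, N7 to C5, C5 to C8, and C8 back to C4. The ring in the drawn product has five atoms. Two bonds form: C4-C8 and N7-C5. C4-N2 drops to a single bond. C5 and C8 are joined by a double bond in the ring, and N2 and N7 are drawn double on the right as well. The formal charges are gone. The drawing leaves the ethyl group and the dimethylamide group as they were.

That leaves the numbers, and only the calculation has them. I will walk the path from the reactant end to the product end and ask as I go. I fix my terms now. Unless the sentence names something else, read every energy as electronic energy at B3LYP-D3(BJ)/def2-SVP in the gas phase and every barrier as measured from the complex of the two partners. By bond order is meant the Wiberg bond order in the IAO basis, by charge the IAO charge.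

I start with C4-C8 and N7-C5. 1% into the stretch of the path in which the bonds change, the electronic energy at B3LYP-D3(BJ)/def2-SVP in the gas phase stands at 6.1 kcal/mol above the complex of the two partners; C4-C8 is 2.68 Å long (bond order 0.06), N7-C5 is 2.58 Å long (0.07).

Next I want the top of the climb. Where does the transition state lie? The transition state comes at 33% of the stretch of the path in which the bonds change. How high does that point stand? The calculation gives a barrier of 13.0 kcal/mol in electronic energy above the complex of the two partners at B3LYP-D3(BJ)/def2-SVP in the gas phase. Beside it stands a barrier of 14.5 kcal/mol in electronic energy above the complex of the two partners at ωB97M-V/def2-TZVP//B3LYP-D3(BJ)/def2-SVP in the gas phase. Is this transition state early or late? Early or late is judged here by the bond orders: on average the two forming bonds have come 26% of their way at the transition state (early under 40%, late over 60%), which makes it early; the place on the way, in per cent of the stretch, is a second measure. Along the path the bonds change in one stage.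

Back to the ring. I look again at C4-C8 and N7-C5. 49% into the stretch of the path in which the bonds change, the electronic energy at B3LYP-D3(BJ)/def2-SVP in the gas phase stands at 8.9 kcal/mol above the complex of the two partners; C4-C8 is 2.10 Å long (bond order 0.49), N7-C5 is 2.08 Å long (0.49).

At 49% of that stretch the path is not yet at its end: the energy there lies 59.3 kcal/mol above the minimum at the product end of the path. Next comes a reaction energy that comes to -50.4 kcal/mol in electronic energy between the minima at the two ends of the path at B3LYP-D3(BJ)/def2-SVP in the gas phase.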